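Notes to self on this step, starting at the reactant end of the path, with the ring intact. The reaction as drawn: `c1ccc([C:7]2=[N:3][C@H:2](c3ccncc3)[CH2:9]2)cc1>>c1ccc([C:7](/[N:3]=[CH:2]\c2ccncc2)=[CH2:9])cc1`.

The reactant has a four-membered ring made of one nitrogen and three carbons. C7 carries the phenyl group and is double-bonded to N3. N3 is single-bonded to C2, which carries the pyridine ring and one hydrogen and is the stereocentre of the molecule. C2 is single-bonded to the methylene carbon C9, and C9 is single-bonded back to C7. As drawn, from left to right, this step is a four-electron ring opening of a 1-azetine.

Reading across the arrow, C9-C2 breaks, and the ring is gone. C9-C7 rises to a double bond. N3-C2 rises to a double bond. C7-N3 drops to a single bond. The product as drawn is an open chain: C9 is a terminal methylene carbon, C7 carries the phenyl group, N3 sits between C7 and C2, and C2 carries the pyridine ring and its hydrogen. Two double bonds, C9-C7 and N3-C2, stand on either side of C7-N3 there. Both sides of the arrow hold the same atoms. No hydrogen moves: C9 has two on both sides and C2 has one. The phenyl group and the pyridine ring are drawn alike on both sides. C2 has three neighbours in the product, and its stereocentre is gone.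

Now the path. What follows is electronic energy at B3LYP-D3(BJ)/def2-SVP in the gas phase wherever nothing else is named, with each barrier counted from the minimum at the reactant end of the path. The bond orders are of Wiberg's kind, in the IAO basis and the charges are IAO charges. The bond to keep an eye on is C9-C2, the one that breaks. 3% into the stretch of the path in which the bonds change, the electronic energy at B3LYP-D3(BJ)/def2-SVP in the gas phase stands at 12.5 kcal/mol above the minimum at the reactant end of the path; C9-C2 is 1.74 Å long (bond order 0.91).

Where does the transition state lie? The transition state lies at 43% of the stretch of the path in which the bonds change, and judged by how far the bond changes have come, the transition state is central. Along the path the bonds change in one stage. At what point of that stretch is C9-C2 at the midpoint of its change? C9-C2 reaches half of its change at 44% of the stretch of the path in which the bonds change. How high is the barrier? The climb comes out as a barrier of 34.9 kcal/mol in electronic energy above the minimum at the reactant end of the path at B3LYP-D3(BJ)/def2-SVP in the gas phase. Beside it stands a barrier of 39.4 kcal/mol in electronic energy above the minimum at the reactant end of the path at ωB97M-V/def2-TZVP//B3LYP-D3(BJ)/def2-SVP in the gas phase.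

Back to C9-C2 once more. 99% into the stretch of the path in which the bonds change, the electronic energy at B3LYP-D3(BJ)/def2-SVP in the gas phase stands at 10.1 kcal/mol above the minimum at the reactant end of the path; C9-C2 is 2.66 Å long (bond order 0.08). The point at 99% of that stretch is not the path's end: its energy stands 11.9 kcal/mol above the minimum at the product end of the path. For the step as a whole the calculation gives a -1.8 kcal/mol reaction energy in electronic energy between the minima at the two ends of the path at B3LYP-D3(BJ)/def2-SVP in the gas phase. This step's reaction energy is better taken from ωB97M-V/def2-TZVP, which on the same geometries gives +3.1 kcal/mol. In electronic energy the step is therefore uphill, not downhill.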